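`CC(C)(C)[C:1]1=[CH:3][C:9](=O)[C:8](=[O:4])[N:6]1C`

Two bonds have to break, N6-C8 and C8-C9, and no bond forms. The reactant `C[N:6]1[C:8](=[O:4])[C:9](=O)[CH:3]=[C:1]1C(C)(C)C` has a five-membered ring that carries a tert-butyl group and a methyl group. Read around the ring, the atoms run N6, C1, C3, C9, C8 and back to N6. Cutting N6-C8 and C8-C9 frees C8 with its oxygen O4, and the C8-O4 bond is drawn triple in `[C-]#[O+]`. N6-C1 rises to a double bond, C9-C3 rises to a double bond, and C3-C1 drops to a single bond. What stays behind is the open chain `C/N=C(/C=C=O)C(C)(C)C`.

The step drawn here, read from left to right, is a loss of carbon monoxide from a pyrrole-2,3-dione to an imidoylketene.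

How high is the saddle point between these structures, and what does a quoted height refer to? Barriers are counted from the reactant at its lowest located minimum; unless something else is named they are given in electronic energy, in the gas phase, at ωB97M-V/def2-TZVP//B3LYP-D3(BJ)/def2-SVP. For this step the calculation finds a 46.4 kcal/mol barrier in electronic energy above the reactant at its lowest located minimum at ωB97M-V/def2-TZVP//B3LYP-D3(BJ)/def2-SVP in the gas phase.

What does the zero-point energy of the vibrations do to that number? The same saddle point now stands at a 42.7 kcal/mol barrier in electronic energy with zero-point energy above the reactant at its lowest located minimum at ωB97M-V/def2-TZVP//B3LYP-D3(BJ)/def2-SVP in the gas phase. The effect can also be read at the level of the geometries, where going from electronic energy to electronic energy with zero-point energy at B3LYP-D3(BJ)/def2-SVP in the gas phase lowers the barrier, counted from the reactant at its lowest located minimum, by 3.6 kcal/mol.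

And the enthalpy? The computed value is a 43.5 kcal/mol barrier in enthalpy above the reactant at its lowest located minimum at ωB97M-V/def2-TZVP//B3LYP-D3(BJ)/def2-SVP in the gas phase. Once again the geometry's own level offers a direct view of the step, and there going from electronic energy to enthalpy at B3LYP-D3(BJ)/def2-SVP in the gas phase lowers the barrier, counted from the reactant at its lowest located minimum, by 2.9 kcal/mol.

What of the free energy, with every mode treated as harmonic? The calculation arrives at a 41.5 kcal/mol barrier in free energy (harmonic, 1 atm) above the reactant at its lowest located minimum at ωB97M-V/def2-TZVP//B3LYP-D3(BJ)/def2-SVP in the gas phase. In the parallel view, going from electronic energy to free energy (harmonic, 1 atm) at B3LYP-D3(BJ)/def2-SVP in the gas phase lowers the barrier, counted from the reactant at its lowest located minimum, by 4.9 kcal/mol.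

How does a separate treatment of the low modes change this? It leads to a 41.9 kcal/mol barrier in free energy (low modes after Grimme, 1 atm) above the reactant at its lowest located minimum at ωB97M-V/def2-TZVP//B3LYP-D3(BJ)/def2-SVP in the gas phase. The matching shift reads like this: going from electronic energy to free energy (low modes after Grimme, 1 atm) at B3LYP-D3(BJ)/def2-SVP in the gas phase lowers the barrier, counted from the reactant at its lowest located minimum, by 4.5 kcal/mol.

One choice in the free energy remains, the standard state. The standard state of a free energy fixes the concentration at which each dissolved species is counted. What does the switch from a pressure to a concentration do here? With harmonic modes the step has a 41.5 kcal/mol barrier in free energy (harmonic, 1 M) above the reactant at its lowest located minimum at ωB97M-V/def2-TZVP//B3LYP-D3(BJ)/def2-SVP in the gas phase. With the low modes treated separately it has a 41.9 kcal/mol barrier in free energy (low modes after Grimme, 1 M) above the reactant at its lowest located minimum at ωB97M-V/def2-TZVP//B3LYP-D3(BJ)/def2-SVP in the gas phase. The two shifts complete the series: going from electronic energy to free energy (harmonic, 1 M) at B3LYP-D3(BJ)/def2-SVP in the gas phase lowers the barrier, counted from the reactant at its lowest located minimum, by 4.9 kcal/mol, and going from electronic energy to free energy (low modes after Grimme, 1 M) at B3LYP-D3(BJ)/def2-SVP in the gas phase lowers the barrier, counted from the reactant at its lowest located minimum, by 4.5 kcal/mol.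

What do other levels of theory give for the same saddle point? On the geometries optimised at B3LYP-D3(BJ)/def2-SVP, the saddle point's and those of the minima on both sides, the barrier in electronic energy above the reactant at its lowest located minimum in the gas phase comes to 47.7 kcal/mol at B3LYP-D3(BJ)/def2-SVP, 45.9 kcal/mol at B3LYP-D3(BJ)/6-31G(d), 49.9 kcal/mol at ωB97X-D/6-311+G(d,p), 49.6 kcal/mol at ωB97X-D/def2-TZVP and 46.4 kcal/mol at ωB97M-V/def2-TZVP.

Each of these can be read against the level on which the geometries were optimised. Set against B3LYP-D3(BJ)/def2-SVP, B3LYP-D3(BJ)/6-31G(d)//B3LYP-D3(BJ)/def2-SVP lowers the barrier, counted from the reactant at its lowest located minimum, by 1.8 kcal/mol, both in electronic energy in the gas phase. Next, set against B3LYP-D3(BJ)/def2-SVP, ωB97X-D/6-311+G(d,p)//B3LYP-D3(BJ)/def2-SVP raises the barrier, counted from the reactant at its lowest located minimum, by 2.2 kcal/mol, both in electronic energy in the gas phase. Finally, set against B3LYP-D3(BJ)/def2-SVP, ωB97X-D/def2-TZVP//B3LYP-D3(BJ)/def2-SVP raises the barrier, counted from the reactant at its lowest located minimum, by 1.8 kcal/mol, both in electronic energy in the gas phase.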